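`C[Si](C)(C)/[CH:8]=[CH:6]\[O:1][CH2:9]/[CH:5]=[CH:4]/C>>C[Si](C)(C)[C@H:8]([C@@H:4](C)[CH:5]=[CH2:9])[CH:6]=[O:1]`

`CO/[CH:8]=[CH:6]\[O:1][CH2:9]/[CH:5]=[CH:4]/C>>CO[C@H:8]([C@@H:4](C)[CH:5]=[CH2:9])[CH:6]=[O:1]`

Read from left to right, both reactions drawn here are of one class: each is a Claisen-type [3,3]-sigmatropic rearrangement of an allyl vinyl or allyl aryl ether, sulfide or amine.

What stays the same in both reactions is the six-atom stretch C8, C6, O1, C9, C5, C4, which runs through one ether oxygen. In each reactant, O1 joins a vinyl unit, with a double bond between C8 and C6, to an allyl unit: C9 is a methylene carbon, and a double bond links C5 to C4, which carries a methyl group. The bond C8-C4 forms and O1-C9 breaks, in the trimethylsilyl member and the methoxy member alike. C6-O1 rises to a double bond, C9-C5 rises to a double bond, C8-C6 drops to a single bond and C5-C4 drops to a single bond. The one group that is changed sits on C8, an atom that gains a bond: the trimethylsilyl member carries a trimethylsilyl group there, bonded through silicon, and the methoxy member a methoxy group, bonded through oxygen. Each product is an open-chain aldehyde with C6 as the carbonyl carbon and O1 as its oxygen. C8 bears the varied group and is joined to C4, which holds the methyl group and a vinyl unit made of C5 and C9.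

No lower barrier is named where the two lie within 1.0 kcal/mol; one set of geometries, from B3LYP-D3(BJ)/def2-SVP, serves both levels; for either member a barrier is the height above the reactant at its lowest located minimum; electronic energy and the gas phase apply to every barrier here. Each member's transition state is a boat; the chair paths are not compared here.

The barriers at B3LYP/def2-SVP are 36.6 kcal/mol for the trimethylsilyl member and 29.9 kcal/mol for the methoxy member; the methoxy member's is the lower by 6.7 kcal/mol.

At B3LYP-D3(BJ)/def2-SVP one finds a barrier of 31.0 kcal/mol for the trimethylsilyl member and of 25.7 kcal/mol for the methoxy member: the two lie 5.3 kcal/mol apart, and the methoxy member has the lower barrier.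

From B3LYP/def2-SVP to B3LYP-D3(BJ)/def2-SVP the trimethylsilyl member's barrier moves by -5.6 kcal/mol and the methoxy member's by -4.2 kcal/mol; with its sign, as the methoxy member's barrier less the trimethylsilyl member's, the gap reads -6.7 kcal/mol and then -5.3 kcal/mol: a move of 1.4 kcal/mol.

Across 1,500 counted pairs of 1,538 reactions in this class, a single barrier moves by a median of 3.3 kcal/mol, the gap of a pair by a median of 0.5 kcal/mol, signs left aside; eight of ten gaps stay within 1.0 kcal/mol; among the 877 pairs with a called gap at B3LYP/def2-SVP the order is the same at B3LYP-D3(BJ)/def2-SVP for 732, the other way round for none and too close to call for 145; this pair is among those counted.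

Turning to a further pair of the class, carry the gap over from B3LYP/def2-SVP to B3LYP-D3(BJ)/def2-SVP unchanged and allow 1.0 kcal/mol, which covers eight cases of ten; against a gap's 0.5 kcal/mol, a barrier's own median move is 3.3 kcal/mol: twice as much or more; how true either level is lies outside these numbers.

This pair's own move of the gap, 1.4 kcal/mol, lies beyond the 1.0 kcal/mol that covers eight cases of ten; the order of the two holds, with the methoxy member the lower at B3LYP/def2-SVP as at B3LYP-D3(BJ)/def2-SVP.

How often such an estimate holds was counted on some computed cases of the class; for further cases it may hold less often.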